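At the reactant end of the path, before any bond has started to change, the molecule is the acyl azide `CN(C)C(=O)[CH2:9][C:4](=O)[N:8]=[N+:7]=[N-:6]`. The whole step is drawn as `CN(C)C(=O)[CH2:9][C:4](=O)[N:8]=[N+:7]=[N-:6]>>CN(C)C(=O)[CH2:9][N:8]=[C:4]=O.[N:7]#[N:6]`. On the right stand the isocyanate `CN(C)C(=O)CN=C=O` and dinitrogen `N#N`. The step drawn here, read from left to right, is a Curtius rearrangement.

Take the reactant atom by atom. C4 is a carbonyl carbon: it carries a doubly bonded oxygen and has two further neighbours, the methylene carbon C9 and the azide nitrogen N8. The azide is a chain of three nitrogens, N8, N7 and N6, drawn with a formal positive charge on N7 and a formal negative charge on N6. C9 bears two hydrogens, and its remaining substituent is the carbonyl carbon of a dimethylamide group, whose nitrogen carries two methyl groups. So the carbon that changes its partner is a methylene carbon with an amide carbonyl attached directly to it, and the carbon it parts from is the carbonyl carbon of the acyl azide.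

Five labelled atoms take part: C4, C9, N8, N7 and N6. One bond forms and two break. C9-N8 forms, C9-C4 breaks, and N8-N7 breaks. C9 thus exchanges C4 for N8 as a neighbour, and the dimethylamide group stays on C9 throughout. Two further bonds change their order in the same step: C4-N8 rises to a double bond, and N7-N6 rises to a triple bond as N7 and N6 leave as dinitrogen.

In the isocyanate, C4 has two neighbours, N8 and the oxygen, each joined to it by a double bond, and N8 is bonded to C9 and C4. The formal charges of the azide appear in neither product. The oxygen on C4 and the amide group on C9 are drawn unchanged on both sides. What remains to be asked is where along the path the saddle point of this step stands, and where that position places it among the steps of its class.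

A bond's progress is the share made of its change in Wiberg bond order from end to end of the path; the energies, electronic, in the gas phase, at B3LYP-D3(BJ)/def2-SVP, count from the minimum at the reactant end of the path. This step's barrier is 35.4 kcal/mol and its reaction energy -44.7 kcal/mol. The saddle point has C9-N8 at 2.18 Å (bond order 0.16), C9-C4 at 1.59 Å (bond order 0.78) and N8-N7 at 1.81 Å (bond order 0.46). On the mean the three forming and breaking bonds have come 35% of their way at the saddle point; the 165 steps of its class computed alike show a median of 35%, eight of ten between 33% and 36%: this step lies at that median. Halved at the median of their reaction energies, -47.7 kcal/mol, these steps show a median of 35% at the saddle points of the more downhill half and of 35% in the other half: within a point of each other: in this class the two halves do not part; this step is of the less downhill half. Beside two other classes computed alike, from the most downhill on, each with its median reaction energy and the median of how far the bonds have come at its saddle points: this step's class, 165 steps: -47.7 kcal/mol, 35%; a hetero-Diels-Alder reaction of a heterodiene with an alkene, 165 steps: -29.0 kcal/mol, 35%; a cheletropic loss of carbon monoxide from a cyclic ketone to a diene, 333 steps: +28.4 kcal/mol, 58%. Eight of ten or more of the steps of this step's class keep within 2 points of its median; allow for as much on a next step of the class. On the same geometries the more reliable ωB97M-V/def2-TZVP gives this step a barrier of 28.2 kcal/mol and a reaction energy of -52.4 kcal/mol. At ωB97M-V/def2-TZVP the median reaction energy for this step's class would be about -56 kcal/mol in place of -47.7 kcal/mol.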